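On the carbon end of `Clc1ccc(/[CH:3]=[S+:1]/[O-:2])cc1`, C3 carries one hydrogen and a phenyl ring with a chlorine para to the point of attachment. C3 is double-bonded to S1, and S1 carries O2. As drawn, S1 has a formal plus charge and O2 a formal minus charge. Across the double bond between C3 and S1, the chlorophenyl ring is drawn trans to O2, and the hydrogen on C3 is cis to it.

The partner is `c1csc([C:8]#[CH:5])c1`. Its triple bond joins C8 and C5. C8 carries a thiophene ring, attached through the ring carbon next to the ring sulfur, and C5 carries one hydrogen.

The whole reaction as drawn is `Clc1ccc(/[CH:3]=[S+:1]/[O-:2])cc1.c1csc([C:8]#[CH:5])c1>>Clc1ccc([C@@H:3]2[S:1][O:2][CH:5]=[C:8]2c2cccs2)cc1`. The chain C3, S1, O2 meets the triple bond with both of its ends: C3-C8 forms and O2-C5 forms. C3-S1 drops to a single bond, and C8-C5 drops to a double bond.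

The product is `Clc1ccc([C@@H:3]2[S:1][O:2][CH:5]=[C:8]2c2cccs2)cc1`, a five-membered ring of one sulfur, one oxygen and three carbons. Going round it, the atoms run C3, S1, O2, C5, C8 and back to C3. The chlorophenyl ring and the hydrogen stay on C3, which is now a stereocentre, drawn as one configuration, with S1 and C8 as its ring neighbours. The thiophene ring stays on C8, outside the new ring, and its sulfur takes no part. C5 keeps its hydrogen and now sits between O2 and C8. The formal charges of the starting molecule are gone from the drawing of the product.

As drawn, this reaction is a 1,3-dipolar cycloaddition of a sulfine (a thiocarbonyl oxide) to an alkyne; a card of that class is counted over 49 such reactions that we have computed ourselves, each with a path that joins its two ends; all of them are computed here along the path that bonds the substituted carbon of the alkyne to the carbon end of the dipole, and vary in the group trans to the oxygen on the thiocarbonyl S-oxide's hydrogen-bearing carbon and in the group on the triple bond; the card was counted without this reaction, of which the same holds. Energies are electronic energies at ωB97M-V/def2-TZVP//B3LYP-D3(BJ)/def2-SVP in the gas phase; a barrier counts from the separated molecules. The card's median barrier, 16.8 kcal/mol, serves as the estimate for this reaction; eight of ten of the card's barriers lie between 14.8 kcal/mol and 23.4 kcal/mol. Tried on its own members, each left out in turn, the median of the others misses the calculated barrier by 2.6 kcal/mol on the mean; 53% of these estimates lie within two kcal/mol. This reaction's calculated barrier is 19.7 kcal/mol. Against the card's middle eight tenths this barrier lies inside the span. At 2.9 kcal/mol too low, the estimate's miss is about as large as the card's mean error of 2.6 kcal/mol. At the saddle point, C3-C8 measures 2.29 Å to 2.43 Å in eight of ten of the card's reactions; the estimate, their median, is 2.35 Å, the calculated length 2.52 Å, 0.17 Å apart; O2-C5 measures 1.92 Å to 2.09 Å in eight of ten of the card's reactions; the estimate, their median, is 2.02 Å, the calculated length 1.90 Å, 0.12 Å apart. Which of the two forming bonds is the longer, the estimate has right: C3-C8. As judged by how far its bonds have changed, the saddle point is early.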